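`N#CC[N:8]=[N+:7]=[N-:2].CC(=O)N(C)C[C:1]#[CH:5]`

Notes to self on the azide and the alkyne. Read the groups off the drawing. In the azide, N8 is the nitrogen that carries a methylene, and that methylene carries a cyano group; N7 stands in the middle of the chain with the formal plus charge, and N2 is the terminal nitrogen with the formal minus charge and nothing else on it. In the alkyne, C5 is the terminal carbon and holds the hydrogen, while C1 is the inner carbon and holds a methylene that leads to the amide nitrogen, which in turn carries a methyl group and an acetyl group.

Written out, the step is `N#CC[N:8]=[N+:7]=[N-:2].CC(=O)N(C)C[C:1]#[CH:5]>>CC(=O)N(C)C[c:1]1[n:2][n:7][n:8](CC#N)[cH:5]1`. As drawn, from left to right, this step is a 1,3-dipolar cycloaddition of an azide to an alkyne.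

Now compare the two sides. The two ends of the azide chain, N8 and N2, are the atoms that take up the two carbons of the alkyne. Two bonds form: N8-C5 and N2-C1. C5 and C1 start out joined by a triple bond, and N2, N7 and N8 stay linked in their chain. The cyano group keeps its place on the methylene at N8, the amide arm keeps its place on C1, and C5 keeps its hydrogen. The product holds a five-membered ring.

Two conventions for everything below. The level is B3LYP-D3(BJ)/def2-SVP in the gas phase, the energies are given in electronic energy and a barrier is counted from the complex of the two partners, unless something else is named. Bond orders are Wiberg bond orders in the IAO basis.

How far apart are N8 and C5, and N2 and C1, at a point on the way up? 24% into the stretch of the path in which the bonds change, the electronic energy at B3LYP-D3(BJ)/def2-SVP in the gas phase stands at 18.9 kcal/mol above the complex of the two partners; N8-C5 is 2.28 Å long (bond order 0.21), N2-C1 is 2.25 Å long (0.22). The path has a single stage.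

Where does the transition state lie? The transition state comes at 30% of the stretch of the path in which the bonds change.

How high does it stand? The climb comes out as a barrier of 19.3 kcal/mol at B3LYP-D3(BJ)/def2-SVP in the gas phase, in electronic energy, above the complex of the two partners. Beside it stands a barrier of 23.2 kcal/mol at ωB97M-V/def2-TZVP//B3LYP-D3(BJ)/def2-SVP in the gas phase, in electronic energy, above the complex of the two partners.

Is this transition state early or late? Early or late is judged here by the bond orders: on average the two forming bonds have come 22% of their way at the transition state (early under 40%, late over 60%), which makes it early; the place on the way, in per cent of the stretch, is a second measure.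

Now look at C5 and N8 again, and at C1 and N2. 50% into the stretch of the path in which the bonds change, the electronic energy at B3LYP-D3(BJ)/def2-SVP in the gas phase stands at 13.2 kcal/mol above the complex of the two partners; N8-C5 is 2.01 Å long (bond order 0.53), N2-C1 is 1.93 Å long (0.59). At 50% of that stretch the path is not yet at its end: the energy there lies 81.6 kcal/mol above the minimum at the product end of the path. The calculation gives a -68.4 kcal/mol reaction energy at B3LYP-D3(BJ)/def2-SVP in the gas phase, in electronic energy, between the minima at the two ends of the path.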